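In `O=[c:8]1[o:2][c:6](-c2ccc(Cc3ccccc3)o2)[n:1][s:7]1>>O=[C:8]=[O:2].c1ccc(Cc2ccc([C:6]#[N+:1][S-:7])o2)cc1`, which bonds change, and how high is the barrier of this step?

C6-O2 and S7-C8 have to break, and both lie in the ring. Nothing new has to be joined: every bond in the products already links the same two atoms in the reactant.

Start from the reactant, `O=[c:8]1[o:2][c:6](-c2ccc(Cc3ccccc3)o2)[n:1][s:7]1`. It holds a five-membered ring made of two carbons, one oxygen, one nitrogen and one sulfur. C8 carries the carbonyl oxygen outside the ring and is bonded to O2 and to S7 within it. C6 is bonded to O2, bears the furan ring as its substituent, and is joined by a double bond to N1. N1 is bonded to S7, and S7 to C8, so the ring is closed. The furan in turn carries a benzyl group. As drawn, the reactant has no formal charges.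

Now walk round the ring. Once C6-O2 and S7-C8 break, the ring opens and two fragments separate. One fragment is made of C8, O2 and the carbonyl oxygen. In it C8-O2 rises to a double bond, so C8 ends up with two double bonds to oxygen, and this fragment is carbon dioxide, `O=C=O`. The other fragment keeps C6, N1 and S7 in a chain, with the furan still attached at C6. In it C6-N1 rises to a triple bond, and S7 stays bonded to N1 as the end atom. The drawn product `[S-:7][N+:1]#[C:6]c1ccc(Cc2ccccc2)o1` has a formal positive charge on N1 and a formal negative charge on S7. The furan ring and its benzyl group are the same on both sides of the arrow, and no bond of theirs is among those that change. So one neutral molecule gives two neutral molecules, one of them carrying a separated pair of formal charges.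

No structure was relaxed in a solvent: each number there rests on single points at the gas-phase geometries and is set against the gas phase; energies are electronic, at B3LYP-D3(BJ)/def2-SVP, the barrier counted from the minimum at the reactant end of the path; 0.5 kcal/mol or less counts as about the same. The calculation finds a barrier of 35.0 kcal/mol in the gas phase. With the conductor-like model, acetonitrile lowers the barrier by 0.7 kcal/mol; toluene lowers it by 0.3 kcal/mol: the second counts as about the same as in the gas phase. With SMD, acetonitrile lowers the barrier by 1.0 kcal/mol; toluene lowers it by 0.8 kcal/mol. For each solvent the two continuum models, the conductor-like one and SMD, give barriers within 0.5 kcal/mol of each other. Charges are IAO charges. The labelled atoms are the ring atoms of the reactant as drawn, N1, O2, C6, S7 and C8; at them C6-O2 and S7-C8 break, C8-O2 rises to a double bond and C6-N1 rises to a triple bond. At the transition state the labelled atoms bear 0.22 e less charge, signs aside, than at the reactant end of the path. Take 100 steps computed alike whose labelled atoms bear over 0.10 e less charge, signs aside, at the transition state: acetonitrile in the conductor-like model lowers the barrier in 31 of them, leaves it about the same in 35 and raises it in 34; this step is among the 31 with the lower barrier; in SMD acetonitrile lowers this step's barrier. On the same geometries the more reliable ωB97M-V/def2-TZVP gives this step a gas-phase barrier of 42.7 kcal/mol.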